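The bonds to make and break all stand in this one line, and you can read every one of them off it: `C/[N+:2]([CH2-:8])=[CH:7]\C#N.CO/[CH:9]=[CH:3]/C>>CO[C@@H:9]1[C@H:7](C#N)[N:2](C)[CH2:8][C@H:3]1C`. Which bonds have to be made? C7-C9 forms and C8-C3 forms, two new carbon-carbon bonds. And which have to be broken? None outright, as drawn: what happens instead is that C9-C3 drops to a single bond.

Now look at the molecule on the left. N2 carries a formal plus charge, a methyl group and a double bond to C7. C8 is a methylene end with a formal minus charge, bonded to N2. C7 bears the cyano group. You therefore have a chain of three atoms, C7, N2 and C8, with a reactive end at each side. What does the second molecule bring? C9 and C3 are joined by a double bond, with a methoxy group on C9 and a methyl group on C3.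

Which end meets which? The drawn product answers that: the cyano-bearing C7 is bonded to the methoxy-bearing C9, and C8 is bonded to the methyl-bearing C3. Three atoms from one molecule and two from the other: what does that make? The product is a saturated five-membered ring with one nitrogen atom in it. Walk round it and you pass N2, C7, C9, C3, C8 and arrive back at N2. N2 is now neutral, with three single bonds: to its methyl group, to C7 and to C8. The formal charges of the left-hand molecule are gone. C7, C9 and C3 are drawn with defined stereochemistry, and each still carries its own group.

What lies between the two partners and this ring? You are looking at one reaction step with one saddle point, and its transition state has the exo shape. Endo and exo go by the alkene's methyl group here, and not by its ether group. How high is that saddle point?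

Each number in a solvent rests on single points at the gas-phase geometries, in electronic energy at B3LYP-D3(BJ)/def2-SVP, and is set against the gas phase; the barrier is counted from the complex of the two partners; up to 0.5 kcal/mol counts as about the same. For this step the calculation finds a barrier of 9.6 kcal/mol in the gas phase. For acetonitrile, the conductor-like model raises the barrier by 0.4 kcal/mol; SMD raises it by 0.8 kcal/mol: the first counts as about the same as in the gas phase. For toluene, the conductor-like model raises the barrier by 0.2 kcal/mol; SMD raises it by 0.5 kcal/mol: both count as about the same as in the gas phase. In the conductor-like model the barrier comes out about the same in acetonitrile and in toluene: 0.2 kcal/mol apart. The charges are IAO charges. The labelled atoms are C7, N2 and C8 of the left-hand molecule and C9 and C3 of the second one: C7-C9 and C8-C3 form, C9-C3 drops to a single bond, and C8-N2 is drawn as a single bond on both sides. Signs aside, the labelled atoms bear 0.19 e less charge at the transition state than at the reactant end of the path. Of every 100 steps computed alike whose labelled atoms bear over 0.10 e less charge, signs aside, at the transition state, acetonitrile in the conductor-like model lowers the barrier in 31, leaves it about the same in 36 and raises it in 33: this step is one of the 36 with about the same barrier; in SMD acetonitrile raises this step's barrier.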